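Study notes, starting with the groups on the reacting atoms, straight off the drawing: `C=[CH:1]C.O=[C:7](O)[N:3](O)O>>C=[C:1](C)[N:3](O)O.O=[CH:7]O`. This step is classed by the bonds that change in it: a carbon-hydrogen bond forms, a carbon-nitrogen bond forms, a carbon-hydrogen bond breaks and a carbon-nitrogen bond breaks; the other members are steps that start from two molecules, taken from a public data set and computed anew, that share this pattern. The class takes in which changing bonds share an atom and leaves out all else in a structure; in size the members go up to 9 non-hydrogen atoms.

The first molecule is propene. C1 is its middle carbon, and it carries a methyl group, the double bond to the methylene end, and H1. The hydrogen in play therefore sits on a carbon of the double bond. The second molecule is built around C7, which carries a carbonyl oxygen, a hydroxyl group and N3. N3 in turn carries two hydroxyl groups and has no hydrogen on it. Neither molecule has a ring or a formal charge as drawn. Each molecule gives up one bond: C1-H1 breaks in propene, and N3-C7 breaks in the second molecule. Each new bond joins an atom from one molecule to an atom from the other: C1-N3 forms and H1-C7 forms. At the saddle point C1, H1, C7 and N3 form a ring of four atoms. In the products C1 bears N3, with its two hydroxyl groups, where H1 stood, giving `C=[C:1](C)[N:3](O)O`. C7 bears the former H1 where N3 stood, and that carbon is now the centre of formic acid, `O=CO`.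

On geometries from B3LYP-D3(BJ)/def2-SVP throughout: electronic energies in the gas phase, with barriers from the separated molecules. +8.0 kcal/mol: by so much this step's barrier moves from B3LYP-D3(BJ)/def2-SVP, 74.5 kcal/mol, to ωB97M-V/def2-TZVP, 82.5 kcal/mol. In its class, 60 steps computed alike, the same change comes to +6.6 kcal/mol in the median and to between +4.9 kcal/mol and +11.8 kcal/mol in eight of ten: this step lies inside that span. For a next step computed alike expect the barrier at ωB97M-V/def2-TZVP within 5.2 kcal/mol of its barrier at B3LYP-D3(BJ)/def2-SVP plus the class's median: in the class itself that held for eight of ten or more of the steps. If nothing is added, this step's barrier at B3LYP-D3(BJ)/def2-SVP is 8.0 kcal/mol off the one at ωB97M-V/def2-TZVP; with the median added the sum reads 81.1 kcal/mol and misses by 1.4 kcal/mol: within the allowance. The 60 steps counted include this step.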